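Can you walk me through how this diazo compound and this alkyne join up?

Gladly. Let us take it slowly and start at the reactant end of the path, with the two molecules as they are drawn: `C[CH:8]=[N+:7]=[N-:5].CO[C:4]#[C:1]C>>CO[C:4]1=[C:1](C)[N:5]=[N:7][C@H:8]1C`. Read the left side atom by atom. In the diazo compound, C8 carries a methyl group and one hydrogen and is joined by a double bond to N7, and N7 is joined by a double bond to the terminal atom N5. N7 bears the formal plus charge and N5 bears the formal minus charge. In the alkyne, C4 and C1 share the triple bond; C4 carries the methoxy group and C1 carries a methyl group. C8 and N5 are the two ends of the chain of three atoms, and C4 and C1 are the two ends of the triple bond.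

Now read the right side. The drawing has a ring of five atoms, running C8, N7, N5, C1, C4 and back to C8. Two bonds form to close it: C8-C4 and N5-C1. In the drawing, C8-N7 drops to a single bond and C4-C1 drops to a double bond. The methoxy group stays on C4, the methyl group stays on C1, and C8 keeps its methyl group and its hydrogen.

The step drawn here, read from left to right, is a 1,3-dipolar cycloaddition of a diazo compound to an alkyne.

Two conventions come next. The level is B3LYP-D3(BJ)/def2-SVP in the gas phase, the energies are given in electronic energy and a barrier is counted from the complex of the two partners, unless something else is named. By bond order is meant the Wiberg bond order in the IAO basis.

Keep your eye on C8 and C4, and on N5 and C1, the two pairs of atoms that end up bonded. Where does the transition state lie along the path? The transition state comes at 27% of the stretch of the path in which the bonds change. For these two pairs, once 27% of the stretch of the path in which the bonds change lies behind, the electronic energy at B3LYP-D3(BJ)/def2-SVP in the gas phase has come to 15.5 kcal/mol above the complex of the two partners; C8-C4 measures 2.21 Å (bond order 0.28), N5-C1 measures 2.48 Å (0.20).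

How high is the barrier at that place? Computed, the climb comes to a barrier of 15.5 kcal/mol at B3LYP-D3(BJ)/def2-SVP in the gas phase, in electronic energy, above the complex of the two partners. Beside it stands a barrier of 16.8 kcal/mol at ωB97M-V/def2-TZVP//B3LYP-D3(BJ)/def2-SVP in the gas phase, in electronic energy, above the complex of the two partners.

And how far have the forming bonds come at that place, in terms of bond order? At the transition state the two forming bonds stand, on average, at 23% of their change in bond order; under 40% counts as early and over 60% as late, so it is early; the per cent of the stretch measures something else, the place on the way. The path has a single stage.

Now turn once more to C8-C4 and N5-C1. Here once 98% of the stretch of the path in which the bonds change lies behind, the electronic energy at B3LYP-D3(BJ)/def2-SVP in the gas phase has come to 46.5 kcal/mol below the complex of the two partners; C8-C4 measures 1.53 Å (bond order 0.97), N5-C1 measures 1.57 Å (0.99).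

The path goes on beyond the point at 98% of that stretch: the energy there is still 11.6 kcal/mol above the minimum at the product end of the path. The calculation finds a -58.1 kcal/mol reaction energy at B3LYP-D3(BJ)/def2-SVP in the gas phase, in electronic energy, between the minima at the two ends of the path.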